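A forecaster who sees only the structures would begin with the atoms that must join: `Clc1ccccc1[N:7]=[N+:5]=[N-:9].C[C:6](C)=[CH:3]CC#N>>C[C:6]1(C)[N:9]=[N:5][N:7](c2ccccc2Cl)[C@@H:3]1CC#N`. As drawn, from left to right, this step is a 1,3-dipolar cycloaddition of an azide to an alkene. Partner A is `[N-:9]=[N+:5]=[N:7]c1ccccc1Cl`, which bears N5, N7 and N9, and partner B is `C[C:6](C)=[CH:3]CC#N`, which bears C3 and C6.

The drawing settles several things. N7 carries the benzene ring with its ortho chlorine, N5 carries a formal positive charge, and N9 carries a formal negative charge. C6 carries two methyl groups, and C3 carries one hydrogen and a methylene group that bears the cyano group. Two bonds form, N7-C3 and N9-C6, and the product holds a five-membered ring. C3-C6 drops to a single bond, and N7-N5 drops to a single bond. N5 and N9 are drawn double-bonded in the product.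

The forecaster reasoned that the filled orbital of partner B would meet the empty orbital of partner A as the main interaction. It expected the filled orbital to be largest at C3 and, mistakenly, the empty orbital to be largest at N7, though an azide's empty orbital is larger at the terminal nitrogen, N9. The forecaster concluded that N7-C3 should be the more advanced bond. The forecaster assumed that partial positive character at C6 would be stabilised by its two methyl groups, and it inferred that N9-C6 would lag and be noticeably longer than N7-C3.

For the height of the barrier, the forecaster reasoned that the azide would have to bend and that the alkene would have to give up its pi bond. It reasoned that the methyl groups should help electronically by raising the filled orbital, while the methyl groups and the chlorinated ring should add cost. The forecaster argued that the binding of the prereactive complex would have to be given back on the way to the saddle point. The forecaster concluded that a moderately exothermic step with long forming bonds would have a central transition state.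

Turn now to the calculation. Along the path the bonds change in one stage. The path passes through a saddle point with a single imaginary frequency of 361i cm-1. The next question is how long the two new bonds are at that point.

On the side of the aryl-bearing nitrogen, the optimised structure has N7-C3 measuring 2.15 Å at the transition state. The forecast of 2.10 Å for N7-C3 is 0.05 Å shorter than the calculated value and counts as a hit. At the other end of the azide, the same structure has N9-C6 measuring 2.08 Å. The forecast of 2.40 Å for N9-C6 is 0.32 Å longer than the calculated value. Set side by side, N9-C6 at the transition state, 2.08 Å, is shorter than N7-C3, 2.15 Å. For comparison, the path ends with N7-C3 measuring 1.46 Å at the product end of the path and N9-C6 measuring 1.49 Å. The motion across the saddle point involves both bonds: N7-C3 makes up 40% of the stretching of the two forming bonds in the imaginary mode, and N9-C6 makes up 60% of the stretching of the two forming bonds in the imaginary mode.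

The look of the transition state comes next, and it calls for a measure of bonding. Charges are IAO charges and bond orders are Wiberg bond orders in the IAO basis, at B3LYP-D3(BJ)/def2-SVP. The two new contacts appear as N7-C3 with a bond order of 0.32 at the transition state and N9-C6 with a bond order of 0.38. Inside the partners, the calculation has N7-N5 with a bond order of 1.37, C3-C6 with a bond order of 1.45 and N9-N5 with a bond order of 2.07. Expressed as progress, N7-C3 stands at 34% of its change in bond order, and N9-C6 stands at 40% of its change in bond order. The forecast that N7-C3 would be the more advanced bond, with N9-C6 lagging and noticeably longer, does not hold. On average the two forming bonds stand at 37% of their change in bond order. The blind forecast that the transition state would be central does not hold: this is an early transition state.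

Now the energies. Here the level is ωB97M-V/def2-TZVP//B3LYP-D3(BJ)/def2-SVP in the gas phase, energies are told in electronic energy and a barrier is measured from the complex of the two partners, save where something else is named. Partner A enters the saddle point with an electronic distortion energy of partner A of 22.5 kcal/mol at B3LYP-D3(BJ)/def2-SVP in the gas phase. Partner B enters it with an electronic distortion energy of partner B of 11.0 kcal/mol at B3LYP-D3(BJ)/def2-SVP in the gas phase. Against these costs stands an electronic interaction energy of -21.1 kcal/mol between the two distorted partners at the transition state at B3LYP-D3(BJ)/def2-SVP in the gas phase. Counted from the separated molecules, the calculation gives a 12.5 kcal/mol barrier in electronic energy above the separated molecules at B3LYP-D3(BJ)/def2-SVP in the gas phase. The whole step carries a reaction energy that comes to -22.2 kcal/mol in electronic energy between the minima at the two ends of the path at ωB97M-V/def2-TZVP//B3LYP-D3(BJ)/def2-SVP in the gas phase. Measured from the complex of the two partners, the step has a 26.4 kcal/mol barrier in electronic energy above the complex of the two partners at ωB97M-V/def2-TZVP//B3LYP-D3(BJ)/def2-SVP in the gas phase. The blind forecast of 26.0 kcal/mol for the barrier in electronic energy above the complex of the two partners at ωB97M-V/def2-TZVP//B3LYP-D3(BJ)/def2-SVP in the gas phase lies 0.4 kcal/mol under the calculated value and counts as a hit.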